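Look at the two partners as drawn, and take the groups first. In `[CH2:6]=[N+:9]([O-:2])C1CC1` the nitrogen N9 carries a cyclopropyl group, C6 is an unsubstituted methylene end, and O2 bears the formal negative charge. In `[CH:4]#[C:5]CC(C)C` the terminal carbon C4 bears one hydrogen, and C5 carries an isobutyl chain. Here is the whole reaction: `C1CC1[N+:9](=[CH2:6])[O-:2].CC(C)C[C:5]#[CH:4]>>CC(C)C[C:5]1=[CH:4][O:2][N:9](C2CC2)[CH2:6]1`.

The step drawn here, read from left to right, is a 1,3-dipolar cycloaddition of a nitrone to an alkyne.

What has to change? C6-C5 and O2-C4 are the new bonds, C6-N9 drops to a single bond, C4-C5 drops from a triple to a double bond, and a ring of five atoms closes.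

What barrier should you expect from the structures alone? The forecaster reasoned that neither partner carried an activating substituent. The barrier should be governed mainly by the cost of distorting the nitrone and bending the alkyne, offset by some orbital interaction. The forecaster expected an exothermic step because two pi bonds should become two sigma bonds.

So how high is the barrier? The level is ωB97M-V/def2-TZVP//B3LYP-D3(BJ)/def2-SVP in the gas phase, the energies are given in electronic energy and a barrier is counted from the separated molecules, unless something else is named. The calculation gives a 15.9 kcal/mol barrier at ωB97M-V/def2-TZVP//B3LYP-D3(BJ)/def2-SVP in the gas phase, in electronic energy, above the separated molecules. The blind forecast of 22.0 kcal/mol for the barrier in electronic energy above the separated molecules at ωB97M-V/def2-TZVP//B3LYP-D3(BJ)/def2-SVP in the gas phase turned out 6.1 kcal/mol too high.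

Now walk through the kinds of energy. The first move brings a 17.0 kcal/mol barrier at ωB97M-V/def2-TZVP//B3LYP-D3(BJ)/def2-SVP in the gas phase, in electronic energy with zero-point energy, above the separated molecules. Next you meet a 16.6 kcal/mol barrier at ωB97M-V/def2-TZVP//B3LYP-D3(BJ)/def2-SVP in the gas phase, in enthalpy, above the separated molecules. What does free energy give? You read a 29.1 kcal/mol barrier at ωB97M-V/def2-TZVP//B3LYP-D3(BJ)/def2-SVP in the gas phase, in free energy (harmonic, 1 atm), above the separated molecules. Treating the low modes brings a 30.2 kcal/mol barrier at ωB97M-V/def2-TZVP//B3LYP-D3(BJ)/def2-SVP in the gas phase, in free energy (low modes after Grimme, 1 atm), above the separated molecules.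

The standard state of a dissolved species is the fixed reference concentration at which its free energy is quoted. That choice brings a 27.2 kcal/mol barrier at ωB97M-V/def2-TZVP//B3LYP-D3(BJ)/def2-SVP in the gas phase, in free energy (harmonic, 1 M), above the separated molecules. With the low modes treated, you have a 28.3 kcal/mol barrier at ωB97M-V/def2-TZVP//B3LYP-D3(BJ)/def2-SVP in the gas phase, in free energy (low modes after Grimme, 1 M), above the separated molecules.

Now hold the geometries and swap the energy method. Keeping the structures of the saddle point and of the minima on both sides as B3LYP-D3(BJ)/def2-SVP gave them, the barrier in electronic energy above the separated molecules in the gas phase is 11.2 kcal/mol at B3LYP-D3(BJ)/def2-SVP, 10.4 kcal/mol at B3LYP-D3(BJ)/6-31G(d), 17.3 kcal/mol at M06-2X/def2-TZVP and 15.9 kcal/mol at ωB97M-V/def2-TZVP. How far does each method move from the level of the geometry? Take one case: in electronic energy in the gas phase, the change from B3LYP-D3(BJ)/def2-SVP to M06-2X/def2-TZVP//B3LYP-D3(BJ)/def2-SVP raises the barrier, counted from the separated molecules, by 6.1 kcal/mol. Then the other: in electronic energy in the gas phase, the change from B3LYP-D3(BJ)/def2-SVP to B3LYP-D3(BJ)/6-31G(d)//B3LYP-D3(BJ)/def2-SVP moves the barrier, counted from the separated molecules, by 0.8 kcal/mol: the two values count as about the same.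

Last comes the solvent. Take acetonitrile first: going from the gas phase to a conductor-like polarizable continuum model of acetonitrile at B3LYP-D3(BJ)/def2-SVP, in electronic energy, raises the barrier, counted from the separated molecules, by 2.9 kcal/mol. Stay with acetonitrile once more: going from the gas phase to the SMD (solvation model based on density) continuum model of acetonitrile at B3LYP-D3(BJ)/def2-SVP, in electronic energy, raises the barrier, counted from the separated molecules, by 2.2 kcal/mol. Toluene comes next: going from the gas phase to a conductor-like polarizable continuum model of toluene at B3LYP-D3(BJ)/def2-SVP, in electronic energy, raises the barrier, counted from the separated molecules, by 1.6 kcal/mol. Its second model completes the set: going from the gas phase to the SMD (solvation model based on density) continuum model of toluene at B3LYP-D3(BJ)/def2-SVP, in electronic energy, raises the barrier, counted from the separated molecules, by 1.3 kcal/mol.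

Where does the step lead? You arrive at a reaction energy of -49.1 kcal/mol at ωB97M-V/def2-TZVP//B3LYP-D3(BJ)/def2-SVP in the gas phase, in electronic energy, between the separate, relaxed molecules of the two sides. The blind forecast of -45.0 kcal/mol for the reaction energy in electronic energy between the separate, relaxed molecules of the two sides at ωB97M-V/def2-TZVP//B3LYP-D3(BJ)/def2-SVP in the gas phase turned out 4.1 kcal/mol too high. You then reach a reaction energy of -40.0 kcal/mol at ωB97M-V/def2-TZVP//B3LYP-D3(BJ)/def2-SVP in the gas phase, in electronic energy, between the minima at the two ends of the path. You also find a reaction energy of -37.7 kcal/mol at B3LYP-D3(BJ)/def2-SVP in the gas phase, in electronic energy, between the minima at the two ends of the path.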